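Notes to self, so I stop quoting "the barrier" as if one saddle point came with one number.

The reaction as drawn: `C/[CH:1]=[N+:5](/C)[O-:9].C[C:7](C1OCCO1)=[CH2:8]>>C[C@H:1]1[N:5](C)[O:9][C@:7](C)(C2OCCO2)[CH2:8]1`. In the molecule on the left, C1 carries a methyl group and a hydrogen and is doubly bonded to N5. N5 holds the formal positive charge and its own methyl group, and O9 on N5 holds the formal negative charge. In the molecule on the right, C8 is a bare methylene end. C7 carries a methyl group and a ring of five atoms with two oxygens in it, attached through the carbon between those oxygens. Two bonds form, C1-C8 and O9-C7. C1-N5 drops to a single bond, and C8-C7 drops to a single bond. The product holds a new ring of five atoms: C1, N5, O9, C7 and C8.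

The step drawn here, read from left to right, is a 1,3-dipolar cycloaddition of a nitrone to an alkene.

The transition state here is the exo one. How high is this step? Once a height is named, what kind of energy is it, and how far does the number move when the kind changes? Which standard state stands behind it?

Unless something else is named, an energy here is an electronic energy at ωB97M-V/def2-TZVP on geometries from B3LYP-D3(BJ)/def2-SVP in the gas phase and a barrier is counted from the separated molecules. In those terms the calculation finds a barrier that comes to 12.8 kcal/mol in electronic energy above the separated molecules at ωB97M-V/def2-TZVP//B3LYP-D3(BJ)/def2-SVP in the gas phase.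

Now kind by kind, starting from that bare electronic energy. Zero-point energy comes in next, and with it the step shows a barrier that comes to 14.6 kcal/mol in electronic energy with zero-point energy above the separated molecules at ωB97M-V/def2-TZVP//B3LYP-D3(BJ)/def2-SVP in the gas phase. Going from electronic energy to electronic energy with zero-point energy at B3LYP-D3(BJ)/def2-SVP in the gas phase raises the barrier, counted from the separated molecules, by 1.8 kcal/mol. Enthalpy is the next kind, and here the step carries a barrier that comes to 13.8 kcal/mol in enthalpy above the separated molecules at ωB97M-V/def2-TZVP//B3LYP-D3(BJ)/def2-SVP in the gas phase. Going from electronic energy to enthalpy at B3LYP-D3(BJ)/def2-SVP in the gas phase moves the barrier, counted from the separated molecules, by 1.0 kcal/mol: the two values count as about the same. Then free energy, harmonic to begin with, where the step has a barrier that comes to 28.7 kcal/mol in free energy (harmonic, 1 atm) above the separated molecules at ωB97M-V/def2-TZVP//B3LYP-D3(BJ)/def2-SVP in the gas phase. Going from electronic energy to free energy (harmonic, 1 atm) at B3LYP-D3(BJ)/def2-SVP in the gas phase raises the barrier, counted from the separated molecules, by 15.9 kcal/mol.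

The treatment of low modes after Grimme gives each vibration an entropy between that of a harmonic oscillator and that of a free rotor, closer to the rotor the softer the vibration, and leaves zero-point energy and enthalpy harmonic. With that treatment the step comes out with a barrier that comes to 28.8 kcal/mol in free energy (low modes after Grimme, 1 atm) above the separated molecules at ωB97M-V/def2-TZVP//B3LYP-D3(BJ)/def2-SVP in the gas phase.

The standard state is the last thing to go through. With the other standard state, the harmonic treatment gives a barrier that comes to 26.8 kcal/mol in free energy (harmonic, 1 M) above the separated molecules at ωB97M-V/def2-TZVP//B3LYP-D3(BJ)/def2-SVP in the gas phase. The low-mode treatment gives a barrier that comes to 26.9 kcal/mol in free energy (low modes after Grimme, 1 M) above the separated molecules at ωB97M-V/def2-TZVP//B3LYP-D3(BJ)/def2-SVP in the gas phase.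

Where does the step lead? The calculation has a -19.7 kcal/mol reaction energy in electronic energy between the minima at the two ends of the path at B3LYP-D3(BJ)/def2-SVP in the gas phase. The step ends with a -25.8 kcal/mol reaction energy in electronic energy between the minima at the two ends of the path at ωB97M-V/def2-TZVP//B3LYP-D3(BJ)/def2-SVP in the gas phase.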